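In `C[C:3](=[CH2:2])[CH2:4][S@:7](C)=[N:5]C(=O)C(F)F>>C[C:3]([CH2:2][N:5](C(=O)C(F)F)[S:7]C)=[CH2:4]`, C2-N5 has to be made and C4-S7 has to be broken. As drawn, from left to right, this step is a [2,3] rearrangement of an allyl sulfilimine to an N-allyl sulfenamide.

What is the reactant? Its sulfur, S7, carries a methyl group, the allyl carbon C4 and a double bond to N5. N5 bears a difluoroacetyl group, attached through the carbonyl carbon. C4 is a methylene group joined to C3, and C3 carries a methyl group and a double bond to the methylene end C2. S7 is drawn as a stereocentre.

What is the product? N5 has three single bonds: to C2, to S7 and to the carbonyl carbon of the difluoroacetyl group. S7 has two neighbours, N5 and its methyl group, and the drawing marks no stereocentre at sulfur.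

What becomes of the allyl unit? C2-C3 drops to a single bond, and C3-C4 rises to a double bond. C4 is the methylene end of the product's double bond, and C2 is a methylene group between C3 and N5.

And the sulfur-nitrogen bond? It is drawn double in the reactant and single in the product.

A reaction energy is the difference between the reactant and the product, each at its lowest located minimum; all energies are electronic energies in the gas phase; one set of geometries, optimised at B3LYP-D3(BJ)/def2-SVP, serves both levels. This step's reaction energy is -25.7 kcal/mol at B3LYP-D3(BJ)/def2-SVP and -16.3 kcal/mol at ωB97M-V/def2-TZVP; that is a shift of +9.4 kcal/mol. In this class, with 70 steps counted, shifts run from +5.8 kcal/mol to +8.2 kcal/mol in eight cases of ten, with a median of +6.8 kcal/mol; this step, one of those counted, lies over that span. Given a further step of the class, add 6.8 kcal/mol to its reaction energy at B3LYP-D3(BJ)/def2-SVP to estimate the one at ωB97M-V/def2-TZVP; 1.4 kcal/mol is the margin, that span's farthest reach from its median; such a margin covers the move from one level to the other and says nothing of the error left at the second. Applied to this step, the rule turns -25.7 kcal/mol into -18.9 kcal/mol (plus 6.8 kcal/mol), against -16.3 kcal/mol at ωB97M-V/def2-TZVP; the difference, 2.6 kcal/mol, is outside the margin; without the median shift the two values lie 9.4 kcal/mol apart.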